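We start at the drawing: `C[c:5]1c(/C=C2\C(=O)Nc3ccc(F)cc32)[nH]c[c:1]1[NH:7][C:2](=[O:6])[CH:8]1CCNC[CH2:3]1`. At one end a fluorine sits on a benzene ring, fused to a five-membered lactam. A ring carbon of that lactam reaches through an alkene to a pyrrole, whose ring also holds a methyl group on C5 and, next door, C1. From C1 we step to N7, which holds H7 and the carbonyl carbon C2. C2 bears O6 and C8, a ring carbon of a piperidine, with C3 the next carbon along that ring. The bond C2-N7 is our axis. The motion is a rotation about the carbon-nitrogen bond of an N-aryl amide. C1 and H7 trade places: C1 is on the side of O6 at the outset, H7 at the finish. OrbMol v2, a neural network potential, gave the numbers. Before its numbers go up, we write our forecast on the board.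

At the outset we see the ordinary secondary amide, with the pyrrole on the oxygen side, clear of the piperidine, and its ring hydrogen beside C1 touching O6 weakly. At the finish that contact is lost and the ring is pushed toward the branched C8, and although turning the ring, helped by the methyl-bearing neighbour, relieves part of that pressure, we place the finish above the outset, a little further above than in a simple secondary amide. The barrier we take from breaking the overlap of the electrons on nitrogen with the carbonyl, beginning from what a simple secondary amide needs in the gas phase. An aryl group on nitrogen competes for those electrons and weakens that overlap, which takes something off the barrier. This pyrrole gives electrons and accepts them poorly, though, and we trim only a little, and the pressure of groups at the outset takes off a touch besides. At the top we picture N7 folding out of its plane, its electrons leaving the carbonyl system, and C2-N7 stretching toward a single bond between a carbonyl carbon and a nitrogen.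

Now the calculation goes up beside our forecast. The scale is gas-phase electronic energy, and a barrier counts from the first minimum, unless said otherwise. The path crosses a saddle point 17.1 kcal/mol above the start in electronic energy, and the crossing costs 16.9 kcal/mol in free energy of activation (Grimme, 298 K). Only one starting conformer was followed. The guess for the barrier, 17.0 kcal/mol, lay 0.1 kcal/mol too low. Start and end differ by 0.5 kcal/mol in electronic energy and count as level. Counted in free energy, end minus start is 0.8 kcal/mol. For end minus start the guess was 4.0 kcal/mol, 3.5 kcal/mol too high.

Next we read the geometry, atom by atom. At the top the torsion angle O6-C2-N7-H7 comes to 67°; it is about 180° at the outset and about 0° at the finish. The dihedral angle O6-C2-N7-C1 reads -57° at the top, against about 0° at the outset and about 175° at the finish. At the top both groups on N7 lean toward O6, one on each face of the carbonyl plane. The sum of the three bond angles at N7 goes from 360° at the outset to about 330° at the top and to 360° at the finish. A second saddle point, with the pyramid at nitrogen inverted, was not sought. At the top C2-N7 comes to 1.45 Å; it is 1.36 Å at the outset and 1.37 Å at the finish. The forecast of 1.44 Å for the axis at the saddle point was 0.01 Å too short. C2-O6 reads 1.20 Å at the top, against 1.22 Å at the outset and 1.22 Å at the finish. C1-N7 turns as well on the way: the tilt about C1-N7, counted from flat, goes from about 5° at the outset to about 60° at the top and to about 70° at the finish. C2-C8 turns as well on the way: at the outset the torsion angle N7-C2-C8-C3 is about -130°, at the top -174°, at the finish about -85°. The potential copies ωB97M-V/def2-TZVPD.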